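What sits on the reacting atoms in `C[C:4]([CH3:8])=[C:9](C)[CH-:5][N+:7]#[C:3]c1ccco1>>C[C:4](=[CH2:8])/[C:9](C)=[CH:5]\[N:7]=[CH:3]\c1ccco1`? C8 is a methyl carbon on C4, and C4 carries another methyl group; C9 carries a methyl group as well. At the other end of the chain, C3 bears a furan ring and is triply bonded to N7, which has the formal positive charge, while C5 beside N7 has the formal negative charge. H8 stands on C8 and must reach C3, across a chain that runs through C4, C9, C5 and N7. H8-C8 breaks and H8-C3 forms. As drawn, C8-C4 rises to a double bond, C4-C9 drops to a single bond, C9-C5 rises to a double bond and N7-C3 drops from a triple to a double bond. As drawn, from left to right, this step is a [1,6] shift of hydrogen from a methyl group, cis to the dipole on the far carbon of the vinyl group, to the nitrile carbon of a C-vinyl nitrile ylide, giving a 2-azatriene.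

What has to be known here? Two things: how high the barrier is, and whether that height belongs to one level alone. The saddle point and the minima on both sides were optimised at B3LYP-D3(BJ)/def2-SVP, and each other level here is a single point on those structures. What follows is electronic energy at B3LYP-D3(BJ)/def2-SVP in the gas phase, with each barrier counted from the reactant at its lowest located minimum, wherever nothing else is named. How high is the step, then? The calculation finds a 12.5 kcal/mol barrier in electronic energy above the reactant at its lowest located minimum at B3LYP-D3(BJ)/def2-SVP in the gas phase.

What do the other levels say, taken one at a time? One single point brings a 14.4 kcal/mol barrier in electronic energy above the reactant at its lowest located minimum at B3LYP/6-31G(d)//B3LYP-D3(BJ)/def2-SVP in the gas phase. Its companion on the same basis set brings a 12.6 kcal/mol barrier in electronic energy above the reactant at its lowest located minimum at B3LYP-D3(BJ)/6-31G(d)//B3LYP-D3(BJ)/def2-SVP in the gas phase. The next level in line yields a 12.3 kcal/mol barrier in electronic energy above the reactant at its lowest located minimum at PBE0-D3(BJ)/def2-TZVP//B3LYP-D3(BJ)/def2-SVP in the gas phase. Of the remaining two, one returns a 13.3 kcal/mol barrier in electronic energy above the reactant at its lowest located minimum at ωB97X-D/def2-SVP//B3LYP-D3(BJ)/def2-SVP in the gas phase and the other a 15.7 kcal/mol barrier in electronic energy above the reactant at its lowest located minimum at ωB97M-V/def2-TZVP//B3LYP-D3(BJ)/def2-SVP in the gas phase.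

The product end of the step needs the same check. The geometry's own level has a -23.3 kcal/mol reaction energy in electronic energy between the reactant and the product, each at its lowest located minimum at B3LYP-D3(BJ)/def2-SVP in the gas phase. The next two single points bring a -23.7 kcal/mol reaction energy in electronic energy between the reactant and the product, each at its lowest located minimum at B3LYP/6-31G(d)//B3LYP-D3(BJ)/def2-SVP in the gas phase and a -24.4 kcal/mol reaction energy in electronic energy between the reactant and the product, each at its lowest located minimum at B3LYP-D3(BJ)/6-31G(d)//B3LYP-D3(BJ)/def2-SVP in the gas phase. Beyond them stand a -23.5 kcal/mol reaction energy in electronic energy between the reactant and the product, each at its lowest located minimum at PBE0-D3(BJ)/def2-TZVP//B3LYP-D3(BJ)/def2-SVP in the gas phase and a -23.5 kcal/mol reaction energy in electronic energy between the reactant and the product, each at its lowest located minimum at ωB97X-D/def2-SVP//B3LYP-D3(BJ)/def2-SVP in the gas phase. The remaining level gives a -25.7 kcal/mol reaction energy in electronic energy between the reactant and the product, each at its lowest located minimum at ωB97M-V/def2-TZVP//B3LYP-D3(BJ)/def2-SVP in the gas phase.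

Back to the barrier: how large is each shift against the geometry's own level? From B3LYP-D3(BJ)/def2-SVP to B3LYP/6-31G(d)//B3LYP-D3(BJ)/def2-SVP the barrier, counted from the reactant at its lowest located minimum, rises by 1.9 kcal/mol; both barriers are in electronic energy in the gas phase. Next, from B3LYP-D3(BJ)/def2-SVP to B3LYP-D3(BJ)/6-31G(d)//B3LYP-D3(BJ)/def2-SVP the barrier, counted from the reactant at its lowest located minimum, moves by 0.1 kcal/mol: the two values count as about the same; both barriers are in electronic energy in the gas phase. Then, from B3LYP-D3(BJ)/def2-SVP to PBE0-D3(BJ)/def2-TZVP//B3LYP-D3(BJ)/def2-SVP the barrier, counted from the reactant at its lowest located minimum, moves by 0.2 kcal/mol: the two values count as about the same; both barriers are in electronic energy in the gas phase. The fourth check runs this way: from B3LYP-D3(BJ)/def2-SVP to ωB97X-D/def2-SVP//B3LYP-D3(BJ)/def2-SVP the barrier, counted from the reactant at its lowest located minimum, moves by 0.8 kcal/mol: the two values count as about the same; both barriers are in electronic energy in the gas phase. And for the final level, from B3LYP-D3(BJ)/def2-SVP to ωB97M-V/def2-TZVP//B3LYP-D3(BJ)/def2-SVP the barrier, counted from the reactant at its lowest located minimum, rises by 3.2 kcal/mol; both barriers are in electronic energy in the gas phase.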